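`CO/N=C(\CF)C1=CCC[N@@H+:11]([C@@:4](Oc2ccccc2)(OC(C)(C)C)[O-:5])C1.[c:2]1(=[O:8])cccc[nH:10]1`

The forecaster pictured a naked alkoxide at O5 and an ammonium proton on N11 when it saw this reaction: `CO/N=C(\CF)C1=CCC[N@@H+:11]([C@@:4](Oc2ccccc2)(OC(C)(C)C)[O-:5])C1.[c:2]1(=[O:8])cccc[nH:10]1>>[N:11]1(CCC=C(/C(=N/OC)CF)C1)[C@@:4](OC(C)(C)C)([OH:5])Oc1ccccc1.[OH:8][c:2]1[n:10]cccc1`.

What happens here is a proton relay via 2-pyridone that turns a zwitterionic tetrahedral adduct into the neutral one.

As drawn, the substrate carries a formal positive charge on N11, which bears H11, and a formal negative charge on O5. Both N11 and O5 are bonded to C4, and C4 also carries a phenoxy group and a tert-butoxy group. The pyridone is a six-membered ring that bears H10 on its ring nitrogen N10 and the oxygen O8 on C2. On the product side O5-H10 and H11-O8 are new bonds, and N11-H11 and N10-H10 are lost. Neither product carries a formal charge.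

The forecaster reasoned that the alkoxide was by far the strongest base present. It judged the nitrogen-hydrogen bond of the pyridone to be fairly acidic. It expected H10 to be pulled strongly toward O5 for that reason. The forecaster expected H10 to be advanced from N10 toward O5 in the transition state. It argued that the ammonium proton was acidic too. It reasoned that O8 would be a good acceptor and that it would gain negative charge as H10 left. H11 should belong mainly to N11 in the transition structure, and O8 should be close to it.

The forecaster reasoned that the cost of the step would lie in reorganising the contacts between the two molecules. It assumed little entropy penalty, since both species were held together in the reactant. It also expected the zero-point loss of the stretching modes to lower the effective barrier.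

Energies and structures were obtained with OrbMol v2, a neural network potential. Barriers count from the minimum at the start of the path, in gas-phase free energy (Grimme's treatment of low modes, 298 K, 1 atm), save where noted; in that minimum the molecules lie together as a single complex.

The calculation puts the step at a 3.3 kcal/mol barrier. The blind guess of 3.0 kcal/mol for the barrier was 0.3 kcal/mol too low. Next comes a -0.4 kcal/mol reaction energy from start to end of the path, the products lying together as one complex. The barrier comes from one initial conformer.

Now the geometry around the two protons. For H11 on the substrate side, the optimised structures have N11-H11 measuring 1.05 Å at the path's start and N11-H11 measuring 1.12 Å at the saddle point. At O5 the corresponding figures are O5-H10 measuring 1.13 Å at the saddle point and O5-H10 measuring 1.00 Å in the path's last minimum.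

GFN2-xTB yielded the Wiberg bond orders. For the two bonds to H10, the saddle point shows O5-H10 with a bond order of 0.53 at the transition state and N10-H10 with a bond order of 0.33. For the two bonds to H11, it shows N11-H11 with a bond order of 0.67 and H11-O8 with a bond order of 0.22. Two carbon-oxygen bonds appear there with C4-O5 with a bond order of 1.12 and O8-C2 with a bond order of 1.38.

The lengths on the pyridone side remain. At N10 the calculation gives N10-H10 at 1.04 Å at the path's reactant end and N10-H10 measuring 1.38 Å in the transition state. The guess of 1.30 Å for N10-H10 was 0.08 Å too short. N10-H10 in the transition state, 1.38 Å, is longer than N11-H11, 1.12 Å. At O8 the computed structures show H11-O8 at 0.99 Å in the path's last minimum and H11-O8 measuring 1.45 Å at the saddle point. On that distance, the guess of 1.45 Å for H11-O8 turned out right to the printed digit. The potential aims to copy ωB97M-V/def2-TZVPD. To match DFT on like steps, the energy of the saddle point was lowered by three tenths of a kcal/mol.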